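Which bonds have to be made and broken in `C/[N+:9]([CH2-:4])=[CH:7]/C#N.Cl[C:1]#[CH:2]>>C[N:9]1[CH2:4][C:1](Cl)=[CH:2][C@H:7]1C#N`, and what is each molecule on the two sides?

Two bonds have to be made, C7-C2 and C4-C1, and none is drawn as broken. The step drawn here, read from left to right, is a 1,3-dipolar cycloaddition of an azomethine ylide to an alkyne. On the left stands the ylide `[CH2-:4]/[N+:9](C)=[CH:7]\C#N`: N9 carries a methyl group and a positive formal charge, C4 is a methylene end with a negative formal charge, and N9 is double-bonded to C7, which bears one hydrogen and the cyano group. Its partner `[CH:2]#[C:1]Cl` is an alkyne, with chlorine on C1 and hydrogen on C2. On the right stands `C[N:9]1[CH2:4][C:1](Cl)=[CH:2][C@H:7]1C#N`, one neutral molecule with a five-membered ring of N9, C4, C1, C2 and C7. C2-C1, a triple bond in the alkyne, is a double bond in this ring. N9 has three single bonds, to the methyl group, C4 and C7. C7 is a stereocentre, drawn with one defined configuration.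

A reaction energy is the difference between the separate, relaxed molecules of the two sides; all energies are electronic energies in the gas phase; both levels are run on one set of geometries, from B3LYP-D3(BJ)/def2-SVP. At B3LYP-D3(BJ)/def2-SVP this step's reaction energy is -79.4 kcal/mol; at B3LYP-D3(BJ)/def2-TZVP it is -73.0 kcal/mol: the reaction energy shifts by +6.4 kcal/mol. For this class (482 counted steps), the shift has a median of +7.2 kcal/mol, eight of ten from +5.8 kcal/mol to +8.2 kcal/mol; among those counted, this step lies inside that span. On a further step of the class, add 7.2 kcal/mol to its reaction energy at B3LYP-D3(BJ)/def2-SVP to estimate the one at B3LYP-D3(BJ)/def2-TZVP, allowing 1.4 kcal/mol (how far the span above reaches from its median); the margin is on the shift between the two levels alone, not on how accurate either level is. For this step the rule yields -79.4 kcal/mol plus 7.2 kcal/mol, that is -72.2 kcal/mol, where B3LYP-D3(BJ)/def2-TZVP gives -73.0 kcal/mol; 0.8 kcal/mol apart, inside the margin.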